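We begin at the reactant end of the path, with two molecules on the board and every bond as drawn. The step we follow is `CC(=O)[C:8]#[N+:1][N-:2]C.C1C[C:5](=[O:4])C1>>CC(=O)[C:8]1=[N:1][N:2](C)[C:5]2(CCC2)[O:4]1`. As drawn, from left to right, this step is a 1,3-dipolar cycloaddition of a nitrile imine to a carbonyl group.

Let us read the reactant side slowly, atom by atom. One molecule is a chain: a methyl group on N2, N2 joined to N1, N1 triply bonded to C8, and C8 carrying an acetyl group. N1 bears the formal positive charge and N2 the formal negative charge. The other molecule is cyclobutanone, a four-membered carbon ring in which C5 is the carbonyl carbon, doubly bonded to O4.

Now the product side. A five-membered ring runs through C8, N1, N2, C5 and O4, and C5 is shared with the four-membered ring. Two bonds form: C8-O4 and N2-C5. O4-C5 drops to a single bond. C8-N1 is drawn triple on the reactant side and double on the product side. N2-N1 is drawn as a single bond on both sides. The acetyl group stays on C8, and the methyl group stays on N2.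

Two conventions go on the board. Energies are given in electronic energy at B3LYP-D3(BJ)/def2-SVP in the gas phase, unless something else is named, and a barrier is counted from the complex of the two partners. Bond orders are Wiberg bond orders in the IAO basis.

Now we walk the path. Our eyes go to C8 and O4, and to N2 and C5, the two pairs of atoms that have to join. At 26% of the stretch of the path in which the bonds change the electronic energy at B3LYP-D3(BJ)/def2-SVP in the gas phase is 10.9 kcal/mol above the complex of the two partners, with C8-O4 at 2.21 Å (bond order 0.13), N2-C5 at 2.32 Å (0.17).

Where does the transition state lie? The transition state lies at 41% of the stretch of the path in which the bonds change.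

How high does it stand? The calculation gives a barrier of 12.4 kcal/mol in electronic energy above the complex of the two partners at B3LYP-D3(BJ)/def2-SVP in the gas phase. Beside it stands a barrier of 14.9 kcal/mol in electronic energy above the complex of the two partners at ωB97M-V/def2-TZVP//B3LYP-D3(BJ)/def2-SVP in the gas phase.

How far have the two new bonds come at the transition state? The two forming bonds have made 27% of their change in bond order at the transition state, on average: by that measure (under 40% early, over 60% late) it is early; where it lies on the way, in per cent of the stretch, is another measure. The path has a single stage.

We stay with the same two pairs of atoms, C8 and O4, N2 and C5. At 98% of the stretch of the path in which the bonds change the electronic energy at B3LYP-D3(BJ)/def2-SVP in the gas phase is 27.3 kcal/mol below the complex of the two partners, with C8-O4 at 1.43 Å (bond order 0.95), N2-C5 at 1.58 Å (0.90). At 98% of that stretch the path is not yet at its end: the energy there lies 10.5 kcal/mol above the minimum at the product end of the path. The whole step comes out with a -37.8 kcal/mol reaction energy in electronic energy between the minima at the two ends of the path at B3LYP-D3(BJ)/def2-SVP in the gas phase.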